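`C[CH:5]=[CH2:2].C[N:8]1C[CH:9]1[NH2:1]`

Six atoms make up the ring in which the bonds change: H1, N1, C9, N8, C5 and C2. The reaction as drawn is `C[CH:5]=[CH2:2].C[N:8]1C[CH:9]1[NH2:1]>>[H]/[N:1]=[CH:9]\C[N:8](C)[CH:5](C)[CH3:2]`. One partner, `[CH2:2]=[CH:5]C`, brings the double bond C5-C2, with a methyl group on C5 and C2 as the methylene end. The other, `C[N:8]1C[CH:9]1[NH2:1]`, is a three-membered ring of N8, C9 and a methylene carbon; N8 carries a methyl group, and C9 carries the amino group of N1, to which H1 belongs. Two bonds form, C2-H1 and C5-N8, and two break, N1-H1 and N8-C9. So the three-membered ring opens at N8-C9, H1 passes from N1 to C2, and N8 goes over to C5. In the drawn product C9-N1 rises to a double bond, and C5-C2 drops to a single bond.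

Two conventions apply from here on. Unless something else is named, an energy here is an electronic energy at B3LYP-D3(BJ)/def2-SVP in the gas phase, and a barrier is counted from the complex of the two partners. Likewise, the bond orders are of Wiberg's kind, in the IAO basis and the charges are IAO charges. H1 and N8 each change partner, and these are the atoms to look at. In the calculation, at 4% of the stretch of the path in which the bonds change the electronic energy at B3LYP-D3(BJ)/def2-SVP in the gas phase is 17.3 kcal/mol above the complex of the two partners, with C2-H1 at 2.19 Å (bond order 0.02), C5-N8 at 2.67 Å (0.02), N1-H1 at 1.02 Å (0.88), N8-C9 at 1.73 Å (0.75).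

How high is the saddle point on this path? The climb comes out as a barrier in electronic energy above the complex of the two partners at B3LYP-D3(BJ)/def2-SVP in the gas phase that comes to 49.4 kcal/mol. Beside it stands a barrier in electronic energy above the complex of the two partners at ωB97M-V/def2-TZVP//B3LYP-D3(BJ)/def2-SVP in the gas phase that comes to 59.7 kcal/mol.

Where on the path does the transition state lie? The transition state lies at 48% of the stretch of the path in which the bonds change, and judged by how far the bond changes have come, the transition state is central.

Does the path pass through a single stage or through several? The path runs in one stage.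

H1 leaves N1 and arrives on C2. Do N1-H1 and C2-H1 change together, or one after the other? Along the path N1-H1 and C2-H1 change together. In the calculation, N1-H1 reaches half of its change at 48% of the stretch of the path in which the bonds change, and C2-H1 reaches half of its change at 49% of that stretch.

The three-membered ring holds N8-C9, and C5-N8 is the bond that replaces it at N8. At the transition state, which of the two has come further? At the transition state, N8-C9 is further along than C5-N8. And how does N8-C9 stand against N1-H1, the other bond that breaks? At the transition state, N8-C9 is further along than N1-H1.

Now return to C5-N8 and N1-H1, the new bond at N8 and the bond that H1 leaves. The calculation finds that at 76% of the stretch of the path in which the bonds change the electronic energy at B3LYP-D3(BJ)/def2-SVP in the gas phase is 29.0 kcal/mol above the complex of the two partners, with C2-H1 at 1.11 Å (bond order 0.86), C5-N8 at 2.11 Å (0.72), N1-H1 at 1.87 Å (0.07), N8-C9 at 2.27 Å (0.09). At 76% of that stretch the path is not yet at its end: the energy there lies 57.3 kcal/mol above the minimum at the product end of the path. The step carries a -28.3 kcal/mol reaction energy in electronic energy between the minima at the two ends of the path at B3LYP-D3(BJ)/def2-SVP in the gas phase.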